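Which bonds have to change as you read this step from left to right, `N#C[C:5]1(C#N)[CH2:4][N:8]1c1ccoc1>>N#C[C-:5](C#N)[N+:8](c1ccoc1)=[CH2:4]`? C5-C4 breaks, and N8-C4 rises to a double bond. That is the whole list: as drawn, no new pair of atoms becomes bonded.

Look at the left side. C5, C4 and N8 make a three-membered ring; C5 carries two cyano groups, C4 is a methylene, and N8 carries a furan ring. And the right side? The three-membered ring is gone and C4 is a methylene end on N8. N8 has a formal positive charge. C5 stays attached to N8, keeps both cyano groups and has a formal negative charge.

As drawn, from left to right, this step is a ring opening of an aziridine to an azomethine ylide.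

Where do the structures come from? The saddle point and the minima on both sides were optimised at B3LYP-D3(BJ)/def2-SVP, in the gas phase. M06-2X/def2-TZVP and ωB97M-V/def2-TZVP are single points on those same geometries. You have three levels, then, and one set of structures. What does each of the other two levels do to the barrier? How high is the barrier at each level? And what sign does the reaction energy take at each one?

Keep one convention in mind from here on: unless something else is named, an energy here is an electronic energy at B3LYP-D3(BJ)/def2-SVP in the gas phase, and a barrier is counted from the reactant at its lowest located minimum.

Shifts come first, one level at a time, beginning with the first of the two single-point levels. Set against B3LYP-D3(BJ)/def2-SVP, M06-2X/def2-TZVP//B3LYP-D3(BJ)/def2-SVP raises the barrier, counted from the reactant at its lowest located minimum, by 8.3 kcal/mol, both in electronic energy in the gas phase. And the second of them? Set against B3LYP-D3(BJ)/def2-SVP, ωB97M-V/def2-TZVP//B3LYP-D3(BJ)/def2-SVP raises the barrier, counted from the reactant at its lowest located minimum, by 8.0 kcal/mol, both in electronic energy in the gas phase.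

Now, how high is the barrier itself? Taking the levels in the same order, the barrier in electronic energy above the reactant at its lowest located minimum in the gas phase, always with the saddle point and the minima on both sides as optimised at B3LYP-D3(BJ)/def2-SVP, comes to 25.6 kcal/mol at B3LYP-D3(BJ)/def2-SVP, 33.8 kcal/mol at M06-2X/def2-TZVP and 33.6 kcal/mol at ωB97M-V/def2-TZVP.

What about the energy between the two sides of the step? The level of the geometry gives a reaction energy of -1.8 kcal/mol in electronic energy between the separate, relaxed molecules of the two sides at B3LYP-D3(BJ)/def2-SVP in the gas phase. Next comes a reaction energy of 5.8 kcal/mol in electronic energy between the separate, relaxed molecules of the two sides at M06-2X/def2-TZVP//B3LYP-D3(BJ)/def2-SVP in the gas phase. The third entry for you to note is a reaction energy of 6.8 kcal/mol in electronic energy between the separate, relaxed molecules of the two sides at ωB97M-V/def2-TZVP//B3LYP-D3(BJ)/def2-SVP in the gas phase.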